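`N#Cc1cccc(/[CH:3]=[CH:5]\[CH2:8][O:1][C:4](C(F)(F)F)=[NH:6])c1`

Which bond is made and which is broken, N6-C3 or O1-C8, in `N#Cc1cccc(/[CH:3]=[CH:5]\[CH2:8][O:1][C:4](C(F)(F)F)=[NH:6])c1>>N#Cc1cccc([C@@H:3]([CH:5]=[CH2:8])[NH:6][C:4](C(F)(F)F)=[O:1])c1`?

As drawn, from left to right, this step is a [3,3]-sigmatropic rearrangement of an allylic imidate to an amide (the Overman type).

On the product side N6-C3 is the new bond, joining the nitrogen to the carbon that bears the benzene ring, and O1-C8 is gone.

What is the molecule on the left? It is an open chain attached to a benzene ring, and that ring carries a cyano group meta to the chain. C3 is bonded to the ring, bears one hydrogen and is double-bonded to C5. The ring and C8 are drawn cis across that double bond. C5 bears one hydrogen and is bonded to C8, a methylene carbon. C8 is bonded to O1, and O1 is bonded to C4. C4 carries a trifluoromethyl group and is double-bonded to N6, which bears one hydrogen.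

What is the molecule on the right? It is an amide built from the same atoms. C3 holds four different partners: the benzene ring, one hydrogen, N6 and C5. It is a stereocentre, drawn with one configuration. C5 and C8 form a vinyl group, with C8 as its terminal methylene end.

What happens to the bonds between these atoms as drawn? C4-O1 rises to a double bond and N6-C4 drops to a single bond. On the carbon side, C8-C5 rises to a double bond and C5-C3 drops to a single bond.

The two levels differ in how the energy is computed, not in the structures: the geometries are those of B3LYP-D3(BJ)/def2-SVP; the comparison is of electronic energies in the gas phase; by reaction energy is meant the difference between the reactant and the product, each at its lowest located minimum.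

At B3LYP-D3(BJ)/def2-SVP this step's reaction energy is -15.9 kcal/mol; at ωB97M-V/def2-TZVP it is -15.3 kcal/mol: a shift of +0.6 kcal/mol.

In this class, with 279 steps counted, the shift has a median of +2.6 kcal/mol, eight of ten from +0.6 kcal/mol to +4.7 kcal/mol; this step, one of those counted, lies at the lower end of that span.

With a further step of this class in hand, add 2.6 kcal/mol to the value at B3LYP-D3(BJ)/def2-SVP, and the result estimates that step's reaction energy at ωB97M-V/def2-TZVP, usually to within 2.1 kcal/mol, as far as that span reaches from the median; that margin is on the change of level alone.

This step by the rule: -15.9 kcal/mol plus 2.6 kcal/mol comes to -13.3 kcal/mol; the value computed at ωB97M-V/def2-TZVP is -15.3 kcal/mol; the difference, 2.0 kcal/mol, is inside the margin.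

How often such an estimate holds was counted on some computed cases of the class; for further cases it may hold less often.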